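`[CH:2]#[N+:5][O-:8].CC[C:9](C(C)(C)C)=[S:7]`

How far along its path does the saddle point of this step lie, and where does that place it among the steps of its class?

The bonds change in a ring of five reacting atoms at the saddle point, C2, N5, O8, C9 and S7, in the reaction `[CH:2]#[N+:5][O-:8].CC[C:9](C(C)(C)C)=[S:7]>>CC[C@:9]1(C(C)(C)C)[O:8][N:5]=[CH:2][S:7]1`. As drawn, from left to right, this step is a 1,3-dipolar cycloaddition of a nitrile oxide to a thiocarbonyl group.

One partner is the nitrile oxide `[CH:2]#[N+:5][O-:8]`. Its chain runs C2, N5, O8: C2 carries one hydrogen atom and is drawn with a triple bond to N5, N5 bears a formal positive charge, and O8 bears a formal negative charge and is joined to N5 by a single bond. The other partner is the thiocarbonyl compound `CC[C:9](C(C)(C)C)=[S:7]`. Its C9 is double-bonded to S7 and carries two other groups, an ethyl group and a tert-butyl group. S7 has C9 as its only neighbour. Beside the reacting atoms, then, the nitrile oxide bears one hydrogen atom, on C2, while the thiocarbonyl compound bears the ethyl and tert-butyl groups, on C9.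

Two bonds form between the partners. C2-S7 closes one side of the new ring, joining the hydrogen-bearing carbon of the nitrile oxide to the sulfur. O8-C9 closes the other side, joining the oxygen to the carbon that holds the ethyl and tert-butyl groups. S7-C9 drops to a single bond. C2-N5, drawn triple in the reactant, is drawn double in the product. N5-O8 is drawn as a single bond on both sides.

The product `CC[C@:9]1(C(C)(C)C)[O:8][N:5]=[CH:2][S:7]1` is a neutral five-membered ring, with C9, O8, N5, C2 and S7 in that sequence around it, and the formal charges on N5 and O8 are gone. C2 keeps its hydrogen atom and is bonded to N5 and S7. C9 now carries four different groups, the ethyl group, the tert-butyl group, O8 and S7, and is drawn as one configuration. The two alkyl groups stand on the ring carbon between O8 and S7, and the hydrogen atom stands on the ring carbon between N5 and S7.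

At B3LYP-D3(BJ)/def2-SVP in the gas phase: electronic energies, counted from the complex of the two partners; a bond's progress is the share made of its change in Wiberg bond order between the path's two ends. The step has a barrier of 8.0 kcal/mol and a reaction energy of -35.1 kcal/mol. The saddle point in numbers: C2-S7 2.44 Å (bond order 0.28) and O8-C9 2.42 Å (bond order 0.19). There the two forming bonds have come 23% of their way on the mean; in its class, 68 steps computed alike, the median is 23% and eight of ten lie between 18% and 24%: this step lies at that median. Up to a reaction energy of -35.1 kcal/mol, their median, these steps make up the more downhill half, with saddle points at a median of 20%; the other half at 24%: in this class the bonds have come less far at the saddle points of the more downhill steps; this step is of the more downhill half. Three classes computed alike, in the order of their median reaction energies, each with that median and with the median of how far the bonds have come at its saddle points: this step's class, 68 steps: -35.1 kcal/mol, 23%; a Claisen-type [3,3]-sigmatropic rearrangement of an allyl vinyl or allyl aryl ether, sulfide or amine, 2,132 steps: -16.3 kcal/mol, 44%; a five-centre loss of nitrous acid from a nitroalkane, 37 steps: +18.9 kcal/mol, 61%. Eight of ten or more of the steps of this step's class keep within 5 points of its median; allow for as much on a next step of the class; less far the more downhill that next step is. With the geometries unchanged, a better level, ωB97M-V/def2-TZVP, gives this step a reaction energy of -42.9 kcal/mol. At ωB97M-V/def2-TZVP the median reaction energy for this step's class would be about -45 kcal/mol in place of -35.1 kcal/mol.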